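`C[C:1]([O:5][CH2:9][CH:2]=[CH2:8])=[S:7]>>C[C:1](=[O:5])[S:7][CH2:8][CH:2]=[CH2:9]`

`c1ccc([C:1]([O:5][CH2:9][CH:2]=[CH2:8])=[S:7])cc1>>c1ccc([C:1](=[O:5])[S:7][CH2:8][CH:2]=[CH2:9])cc1`

The two reactions drawn here belong to one class: read from left to right, each is a [3,3] rearrangement of an O-allylic thiono compound to the S-allylic thiolo compound, drawn as one step.

The single change between the two structures is the group on C1: the methyl member has a methyl group there, the phenyl member a phenyl ring joined through one of its carbons. Each starting molecule has C1 doubly bonded to the sulfur S7 and singly bonded to the oxygen O5. O5 carries an allyl chain: the methylene carbon C9, then C2, then the terminal alkene carbon C8. In both reactions S7-C8 forms and O5-C9 breaks. In the same step S7-C1 drops to a single bond, C1-O5 rises to a double bond, C2-C8 drops to a single bond and C9-C2 rises to a double bond. The reacting atoms S7, C1, O5, C9, C2 and C8 form a ring of six atoms at the transition state, in a chair shape. The changed group stands directly on C1, outside that ring, and C1 is next to S7, where the new bond forms, and next to O5, where the old bond breaks. In each product C1 is a carbonyl carbon bonded to S7, and S7 carries the allyl chain through C8, with its alkene now between C2 and C9. The methyl or phenyl group stays on C1.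

Either member's barrier starts from the reactant at its lowest located minimum; the barriers are told in electronic energy, in the gas phase; each structure is the one optimised at B3LYP-D3(BJ)/def2-SVP, whatever the level of its energy; gaps of 1.0 kcal/mol or less are left uncalled.

The methyl member comes to a barrier of 30.4 kcal/mol at B3LYP-D3(BJ)/def2-SVP, the phenyl member to one of 28.3 kcal/mol: the two lie 2.1 kcal/mol apart, and the phenyl member has the lower barrier.

At B3LYP-D3(BJ)/def2-TZVP the barrier is 28.7 kcal/mol for the methyl member and 26.9 kcal/mol for the phenyl member: the phenyl member has the lower one, by 1.8 kcal/mol.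

The barriers move by -1.7 kcal/mol for the methyl member and by -1.4 kcal/mol for the phenyl member between B3LYP-D3(BJ)/def2-SVP and B3LYP-D3(BJ)/def2-TZVP; taken as the phenyl member's barrier less the methyl member's, the gap is -2.1 kcal/mol at B3LYP-D3(BJ)/def2-SVP and -1.8 kcal/mol at B3LYP-D3(BJ)/def2-TZVP, a move of 0.3 kcal/mol.

Over 143 counted pairs, made of 121 reactions of this class, the sizes of the moves have these medians: 1.4 kcal/mol for a barrier, 0.3 kcal/mol for a gap; for eight of ten gaps the move is 0.8 kcal/mol or less; among the 79 pairs with a called gap at B3LYP-D3(BJ)/def2-SVP the order is the same at B3LYP-D3(BJ)/def2-TZVP for 63, the other way round for none and too close to call for 16; this pair is among those counted.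

Where a further pair of the class comes in, the gap at B3LYP-D3(BJ)/def2-TZVP is usually found within 0.8 kcal/mol of the gap at B3LYP-D3(BJ)/def2-SVP; against a gap's 0.3 kcal/mol, a barrier's own median move is 1.4 kcal/mol: twice as much or more; these numbers leave aside how near either level comes to the truth.

With 0.3 kcal/mol, the move of this pair's gap lies within the 0.8 kcal/mol that eight of ten keep; and the order stands: the lower barrier is the phenyl member's at B3LYP-D3(BJ)/def2-SVP and at B3LYP-D3(BJ)/def2-TZVP.

How often such an estimate holds was counted on some computed cases of the class; for further cases it may hold less often.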